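The step as drawn is `CO[C:6](=[CH2:3])[O:9][CH2:7]/[CH:2]=[CH:1]/C(C)(C)C>>CO[C:6]([CH2:3][C@H:1](C(C)(C)C)[CH:2]=[CH2:7])=[O:9]`, and the groups on its reacting atoms can be read straight off the left side: C6 bears a methoxy group beside O9 and a double bond to the methylene end C3, while C1 bears a tert-butyl group and one hydrogen. As drawn, from left to right, this step is a Claisen-type [3,3]-sigmatropic rearrangement of an allyl vinyl or allyl aryl ether, sulfide or amine.

What links these two ends of the reactant? O9 joins C6 to the methylene carbon C7, and C7 is attached to C2, which carries one hydrogen and a double bond to C1. That double bond is drawn trans. The reacting atoms therefore lie along one open chain, C3, C6, O9, C7, C2, C1, with a carbon-carbon double bond at each end of it and the oxygen in the third place.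

Which bonds change along this chain? C3-C1 forms, a new carbon-carbon bond between the two ends. O9-C7 breaks. C6-O9 rises to a double bond and C3-C6 drops to a single bond. On the other side, C7-C2 rises to a double bond and C2-C1 drops to a single bond. At the saddle point the six reacting atoms form a ring, a chair.

What is new in the product, `[CH2:7]=[CH:2][C@H:1]([CH2:3][C:6](=[O:9])OC)C(C)(C)C`? It has a methyl ester group, with O9 as the carbonyl oxygen on C6, and a terminal vinyl group made of C2 and C7. C1 is now a stereocentre: it bears the tert-butyl group, the vinyl group, the methylene carbon C3 and one hydrogen. Reactant and product are isomers.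

Both barriers are electronic energies in the gas phase, counted from the reactant at its lowest located minimum, on geometries from B3LYP-D3(BJ)/def2-SVP. This step's barrier is 27.0 kcal/mol at M06-2X/def2-TZVP and 25.9 kcal/mol at ωB97M-V/def2-TZVP: it moves by -1.1 kcal/mol. Eight of ten of the 2,091 steps of its class computed alike show a move between -1.6 kcal/mol and -0.2 kcal/mol, with a median of -1.1 kcal/mol: this step lies inside that span. The barrier at M06-2X/def2-TZVP with the class's median added came within 0.9 kcal/mol of the barrier at ωB97M-V/def2-TZVP in eight of ten or more of these steps: allow for as much on a next step of the class. For this step the sum is 25.9 kcal/mol and the barrier at ωB97M-V/def2-TZVP 25.9 kcal/mol: 0.0 kcal/mol apart, within the allowance.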